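Student: Here is the step, `O=c1o[cH:7][cH:5][cH:3][c:4]1C(F)(F)F.CO[C:9]#[CH:6]>>CO[C:9]1=[CH:6][C@@:4]2(C(F)(F)F)C(=O)O[C@@H:7]1[CH:5]=[CH:3]2`. Which bonds change, and how high is the climb?

Tutor: Start with what is drawn. In `O=c1o[cH:7][cH:5][cH:3][c:4]1C(F)(F)F`, C4 carries the trifluoromethyl group and stands next to the ring carbonyl carbon. C7 is joined to the ring oxygen, and C3 and C5 link C4 to C7 along the other side of the ring. In `CO[C:9]#[CH:6]`, C9 carries the methoxy group, while C6 is the terminal carbon and holds a hydrogen. Two bonds form, C4-C6 and C7-C9, and in `CO[C:9]1=[CH:6][C@@:4]2(C(F)(F)F)C(=O)O[C@@H:7]1[CH:5]=[CH:3]2` C3-C5 is drawn as a double bond, C3-C4 and C5-C7 have become single bonds, and C6-C9 has dropped from a triple to a double bond.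

The step drawn here, read from left to right, is a Diels-Alder reaction of a 2-pyrone with an alkyne.

From these structures one would expect the pyrone ring to be poor in electrons and the alkyne rich in them. The forecaster reasoned that C6 would be the nucleophilic end and mistook C4 for the electrophilic end, which in this pyrone is C7; it expected C4-C6 to change before C7-C9. On that premise, the forecaster thought that C7 and C9 would be poor partners until C4-C6 had built up charge between the two molecules. It reasoned that C7-C9 would then close in the same motion, and it expected one stage with no intermediate. The forecaster thought that the methoxy, trifluoromethyl and carbonyl groups would together lower the cost of the climb. It judged the transition state to be central because C4-C6 would be only partly formed and C7-C9 would still be long.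

Now let us follow the reaction along its path. The level is B3LYP-D3(BJ)/def2-SVP in the gas phase and the energies are given in electronic energy, unless something else is named; a barrier is counted from the complex of the two partners. By bond order is meant the Wiberg bond order in the IAO basis, by charge the IAO charge.

Take the atom pairs C4 and C6, then C7 and C9. 2% into the stretch of the path in which the bonds change, the electronic energy at B3LYP-D3(BJ)/def2-SVP in the gas phase stands at 15.5 kcal/mol above the complex of the two partners; C4-C6 is 2.64 Å long (bond order 0.05), C7-C9 is 2.57 Å long (0.06).

Where does the transition state lie? The transition state lies at 38% of the stretch of the path in which the bonds change. The blind forecast that the transition state would be central does not hold: the two forming bonds have made 32% of their change in bond order at the transition state, on average: by that measure (under 40% early, over 60% late) it is early; where it lies on the way, in per cent of the stretch, is another measure.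

How high is the climb? The calculation arrives at a barrier of 27.2 kcal/mol in electronic energy above the complex of the two partners at ωB97M-V/def2-TZVP//B3LYP-D3(BJ)/def2-SVP in the gas phase. The energies of the path itself come to a barrier of 25.1 kcal/mol in electronic energy above the complex of the two partners at B3LYP-D3(BJ)/def2-SVP in the gas phase. The blind forecast of 19.0 kcal/mol for the barrier in electronic energy above the complex of the two partners at B3LYP-D3(BJ)/def2-SVP in the gas phase was 6.1 kcal/mol too low.

Do the two forming bonds change together or one after the other? The blind forecast that C4-C6 would change before C7-C9 along the path is one that the numbers lean against: the lengths and bond orders near the start and the end of the stretch put C7-C9 ahead, though not by enough on every measure for a firm call. As for the shape of the path, the forecast that the path would run in one stage holds: along the path the bonds change in one stage.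

Return now to the atoms of C4-C6 and C7-C9. 97% into the stretch of the path in which the bonds change, the electronic energy at B3LYP-D3(BJ)/def2-SVP in the gas phase stands at 18.9 kcal/mol below the complex of the two partners; C4-C6 is 1.75 Å long (bond order 0.88), C7-C9 is 1.54 Å long (0.94). The point at 97% of that stretch is not the path's end: its energy stands 20.4 kcal/mol above the minimum at the product end of the path. For the step as a whole, the calculation gives a reaction energy in electronic energy between the minima at the two ends of the path at B3LYP-D3(BJ)/def2-SVP in the gas phase that comes to -39.3 kcal/mol.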